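`CC(C)/[N:9]=[CH:7]/[O:2][C:1](C)=O`

Which of N9-C1 and O2-C1 has to be made, and which has to be broken, in `CC(C)/[N:9]=[CH:7]/[O:2][C:1](C)=O>>CC(C)[N:9]([C:1](C)=O)[CH:7]=[O:2]`? The step drawn here, read from left to right, is a Mumm rearrangement.

N9-C1 is the new bond on the product side, and O2-C1 is lost. C7-O2 rises to a double bond, and C7-N9 drops to a single bond.

What is the molecule on the reactant side? It is an open chain. C1, which bears a methyl group and a carbonyl oxygen, is the carbon of an acetyl group and is bonded to O2. O2 is joined to C7, which carries one hydrogen and is double-bonded to N9. N9 carries an isopropyl group.

What is the molecule on the product side? It is an imide. N9 is bonded to three carbons: that of the isopropyl group, C1 of the acetyl group, and C7, now a formyl carbon with O2 as its carbonyl oxygen.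

One set of geometries, optimised at B3LYP-D3(BJ)/def2-SVP, serves both levels; a reaction energy is the difference between the reactant and the product, each at its lowest located minimum; the comparison is of electronic energies in the gas phase. This step's reaction energy is -16.6 kcal/mol at B3LYP-D3(BJ)/def2-SVP and -14.3 kcal/mol at B3LYP-D3(BJ)/def2-TZVP: the reaction energy shifts by +2.3 kcal/mol. Among the 147 steps counted for this class, the median shift is +2.1 kcal/mol, with eight of ten between +1.2 kcal/mol and +2.8 kcal/mol; this step is among those counted and lies inside that span. With a further step of this class in hand, add 2.1 kcal/mol to the value at B3LYP-D3(BJ)/def2-SVP, and the result estimates its reaction energy at B3LYP-D3(BJ)/def2-TZVP, give or take 0.9 kcal/mol (how far the span above reaches from its median); such a margin covers the move from one level to the other and says nothing of the error left at the second. Applied to this step, the rule turns -16.6 kcal/mol into -14.5 kcal/mol (plus 2.1 kcal/mol); the calculation at B3LYP-D3(BJ)/def2-TZVP has -14.3 kcal/mol; the difference, 0.2 kcal/mol, is inside the margin.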